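All four paths start from the same two molecules: the diene `F[C:1]([CH:3]=[CH2:6])=[CH2:5]`, with fluorine on C1, and the alkene `CS(=O)(=O)/[CH:4]=[CH:7]/C`, with a methylsulfonyl group on C4 and a methyl group on C7. All four make two new carbon-carbon bonds and close a six-membered ring. In each, C3-C1 rises to a double bond, C6-C3 and C1-C5 drop to single bonds, and C4-C7 drops to a single bond as well.

The fork lies in which ends meet. On the para paths the new bonds are C6-C4 and C5-C7: `F[C:1]([CH:3]=[CH2:6])=[CH2:5].CS(=O)(=O)/[CH:4]=[CH:7]/C>>CS(=O)(=O)[C@H:4]1[CH2:6][CH:3]=[C:1](F)[CH2:5][C@@H:7]1C`. That puts C1 across the ring from C4. On the meta paths the new bonds are C6-C7 and C5-C4: `F[C:1]([CH:3]=[CH2:6])=[CH2:5].CS(=O)(=O)/[CH:4]=[CH:7]/C>>CS(=O)(=O)[C@H:4]1[CH2:5][C:1](F)=[CH:3][CH2:6][C@@H:7]1C`. There C1 and C4 are separated by C5 alone. Each pairing can go through an endo or an exo transition state, and that gives four paths: endo meta, exo para, endo para and exo meta. At all four transition states the reacting atoms form a ring of six atoms.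

Anyone planning this reaction has two things to ask. Which pairing of ends has the smaller barrier? And does the choice of endo or exo change the barrier, and by how much?

A note before the transition states: by bond order is meant the Wiberg bond order in the IAO basis, at B3LYP-D3(BJ)/def2-SVP. How far has each new bond come on each path, and how long is it?

Start with endo meta: C6-C7 at the transition state of the endo meta path, 2.24 Å, is shorter than C5-C4, 2.28 Å. Measured by bond order, C6-C7 has made 36% of its change in bond order at the transition state of the endo meta path, and C5-C4 has made 34% of its change in bond order.

Exo para pairs the ends the other way: C5-C7 at the transition state of the exo para path, 2.17 Å, is shorter than C6-C4, 2.36 Å. Here, C6-C4 has made 32% of its change in bond order at the transition state of the exo para path, and C5-C7 has made 40% of its change in bond order.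

Endo para makes the same two bonds, C6-C4 and C5-C7: C6-C4 at the transition state of the endo para path, 2.31 Å, is longer than C5-C7, 2.22 Å. In this structure, C6-C4 has made 32% of its change in bond order at the transition state of the endo para path, and C5-C7 has made 38% of its change in bond order.

Exo meta returns to the pairing of C6-C7 and C5-C4: C5-C4 at the transition state of the exo meta path, 2.33 Å, is longer than C6-C7, 2.18 Å. On this path, C6-C7 has made 39% of its change in bond order at the transition state of the exo meta path, and C5-C4 has made 34% of its change in bond order.

Now the barriers. Barriers are counted from the separated molecules; unless something else is named they are given in electronic energy, in the gas phase, at ωB97M-V/def2-TZVP//B3LYP-D3(BJ)/def2-SVP. In rising order of the barrier in electronic energy above the separated molecules at ωB97M-V/def2-TZVP//B3LYP-D3(BJ)/def2-SVP in the gas phase: the exo para path, 17.6 kcal/mol; the exo meta path, 19.5 kcal/mol, and the endo para path, 19.8 kcal/mol, about the same; the endo meta path, 21.7 kcal/mol.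

Taking the two pairings on the exo side, the exo para path is favoured over the exo meta path, of the paths computed. In numbers, the barrier in electronic energy above the separated molecules at ωB97M-V/def2-TZVP//B3LYP-D3(BJ)/def2-SVP in the gas phase of the exo meta path lies 1.9 kcal/mol above that of the exo para path. For the endo and exo forms of the para pairing, the barrier in electronic energy above the separated molecules at ωB97M-V/def2-TZVP//B3LYP-D3(BJ)/def2-SVP in the gas phase of the endo para path lies 2.2 kcal/mol above that of the exo para path.

What can the transition states themselves tell us? At what stage of the bond making do the four structures stand? In the calculation, the transition state is early in all four paths. And how do the two new bonds compare on the endo meta path? For that pairing, at the transition state of the endo meta path, C6-C7 and C5-C4 are about equally far along.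

That leaves the far side of each path, the ring products. How much energy separates them from the starting molecules? Set side by side, in rising order of the reaction energy in electronic energy between the separate, relaxed molecules of the two sides at ωB97M-V/def2-TZVP//B3LYP-D3(BJ)/def2-SVP in the gas phase: the endo para path, -46.4 kcal/mol, and the exo para path, -46.4 kcal/mol, and the exo meta path, -46.1 kcal/mol, and the endo meta path, -46.0 kcal/mol, about the same.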